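`[H]/[N:12]=[C:3](C(N)=O)/[CH:5]=[C:4](/C)[NH2:13]>>[H]/[N:13]=[C:4](C)/[CH:5]=[C:3](/C(N)=O)[NH2:12]` is the first reaction and `O=C(O)[C@H:1]1[CH-:8][N@H+:9]1O>>O=C(O)/[CH:1]=[CH:8]\[NH:9]O` is the second reaction. Do the two barriers keep their order, and their distance from each other, on the way from electronic energy to free energy?

Ahead of any energy, what has to be known is what each molecule is. Take the first reaction. Its reactant `[H]/[N:12]=[C:3](C(N)=O)/[CH:5]=[C:4](/C)[NH2:13]` is an open chain, and all its atoms are drawn uncharged. N12 carries one hydrogen and is doubly bonded to C3. C3 also bears a primary carboxamide group and is singly bonded to C5, a carbon with one hydrogen. C5 is doubly bonded to C4, and C4 bears a methyl group and the amino nitrogen N13. H13 is one of the two hydrogens on N13. Which bonds change? N13-H13 breaks and N12-H13 forms: the hydrogen passes from one nitrogen end of the chain to the other. The chain between the two nitrogens is redrawn too. C4-N13 rises to a double bond, C4-C5 drops to a single bond, C3-C5 rises to a double bond, and C3-N12 drops to a single bond. At the transition state the reacting atoms form a ring of six atoms: H13, N13, C4, C5, C3 and N12. What is there at the end that was not there at the start? In the product `[H]/[N:13]=[C:4](C)/[CH:5]=[C:3](/C(N)=O)[NH2:12]` the imine nitrogen is N13, on the methyl-bearing C4, and the amino nitrogen is N12, on the carbon that holds the carboxamide group. The methyl group and the carboxamide group stay where they were.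

Now the second reaction. Its reactant `O=C(O)[C@H:1]1[CH-:8][N@H+:9]1O` holds a ring of three atoms, C1, C8 and N9. C1 bears a hydrogen and a carboxylic acid group. C8 bears one hydrogen and a formal negative charge. N9 bears a hydrogen, a hydroxyl group and a formal positive charge. Which bonds change? N9-C1 breaks, and with that the ring is open. C8-C1 rises to a double bond. C8 stays joined to N9, and every hydrogen stays on the atom that held it. The product `O=C(O)/[CH:1]=[CH:8]\[NH:9]O` is an open chain: the acid group on C1, a double bond from C1 to C8, and N9 with its hydrogen and its hydroxyl group at the end. The two formal charges are gone.

Where are the two alike, read off the drawings? Each turns a molecule into an isomer of itself. Each has nitrogen among the atoms whose bonds change. Each keeps a carbonyl-bearing group untouched on one of the changing carbons, and each ends with a carbon-carbon double bond at a place where the reactant had a single bond. Where are they unlike? The first reaction has one bond that forms, one that breaks, and four bonds of the chain that change their order. The second reaction has one bond that breaks, one that rises to a double bond, and none that forms. The first reaction starts and ends as an uncharged open chain; the second reaction starts as a ring with two formal charges and ends as an uncharged chain. Of the things that can be counted on such drawings, in the first reaction a hydrogen is among the atoms whose bonds form or break, in the second reaction none is; both start from one molecule and end as one.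

What must be fixed ahead of quoting a barrier? The starting point, the method and the medium. Each barrier is counted from the minimum at the reactant end of the path; all stand at ωB97M-V/def2-TZVP on geometries from B3LYP-D3(BJ)/def2-SVP in the gas phase. And from where do the terms beyond the electronic energy come? The frequencies at B3LYP-D3(BJ)/def2-SVP give the zero-point and thermal terms; the temperature is 298.15 K. For the first reaction, in kcal/mol: 7.8 in electronic energy, 5.0 with zero-point energy, 4.7 as an enthalpy, 4.8 as a free energy (harmonic, 1 atm), 5.1 as a free energy (low modes after Grimme, 1 M). For the second reaction, in kcal/mol: 9.1 in electronic energy, 8.0 with zero-point energy, 7.8 as an enthalpy, 8.1 as a free energy (harmonic, 1 atm), 8.1 as a free energy (low modes after Grimme, 1 M).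

Which step along the five kinds of energy is to be asked about next? It is the one that brings in the zero-point energy: zero-point energy shifts the first reaction's barrier by -2.8 kcal/mol and the second reaction's by -1.1 kcal/mol; 1.7 kcal/mol lies between the two steps, and the lower one is the first reaction's. What does the step from enthalpy to free energy do? In the calculation, going from enthalpy to free energy (harmonic, 1 atm) moves the first reaction's barrier by +0.1 kcal/mol and the second's by +0.3 kcal/mol: about the same step in both. Is each zero-point step ordinary among reactions of its own kind? For comparison, -2.8 kcal/mol is the first reaction's zero-point step; the 2,900 computed reactions from one molecule with a hydrogen among the atoms whose bonds form or break have a median of -3.7 kcal/mol, with the first tenth at -5.5 kcal/mol and the last at -2.6 kcal/mol: it lies between the two tenths. Likewise, the second reaction's zero-point step, -1.1 kcal/mol, lies between the first and the last tenth of the 4,051 computed reactions from one molecule with no hydrogen among the atoms whose bonds form or break: median -1.8 kcal/mol, first and last tenth -3.3 kcal/mol and -0.8 kcal/mol. What of the change of standard state? From 1 atm to 1 M neither free-energy barrier moves: in each reaction one species becomes one saddle point. Now the opening question can be taken up: in electronic energy the second reaction's barrier is the higher by 1.3 kcal/mol, in free energy (low modes after Grimme, 1 M) by 3.0 kcal/mol: the gap has grown by 1.7 kcal/mol. And how common is this among pairs of this kind? Counted over computed pairs, the zero-point step is the lower where a hydrogen is among the atoms whose bonds form or break, as in 81 of 100 pairs of this kind.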